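Look at the two molecules before you think about any energy. The diene is `C/[CH:2]=[CH:4]/[CH:5]=[CH2:1]`: a chain of four reacting carbons, C1, C5, C4 and C2. C1 is a plain methylene end, and C2 carries a methyl group. The partner is `N#C/[CH:9]=[CH:8]\C#N`: C9 and C8 are joined by a double bond, each bears one cyano group, and the two cyano groups stand on the same side of that double bond.

Which bonds have to change? C1-C9 forms and C2-C8 forms, and that closes a six-membered carbon ring. Inside the diene, C1-C5 drops to a single bond and C4-C2 drops to a single bond, while C5-C4 rises to a double bond. In the partner, C9-C8 drops to a single bond. Written out whole, one of the two paths is `C/[CH:2]=[CH:4]/[CH:5]=[CH2:1].N#C/[CH:9]=[CH:8]\C#N>>C[C@@H:2]1[CH:4]=[CH:5][CH2:1][C@@H:9](C#N)[C@H:8]1C#N`.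

Where is the fork, then? Both paths change exactly the same six bonds. They go by the names exo and endo, and they end in two different arrangements at the ring carbons that carry the cyano groups. The exo path gives `C[C@@H:2]1[CH:4]=[CH:5][CH2:1][C@@H:9](C#N)[C@H:8]1C#N`, the endo path gives `C[C@@H:2]1[CH:4]=[CH:5][CH2:1][C@H:9](C#N)[C@@H:8]1C#N`. You can read the difference at C9 and C8 in the two drawn products; the methyl-bearing C2 is drawn alike in both.

What would you say from the structures alone? A forecaster who saw no number reasoned that the endo arrangement would let the cyano groups interact attractively with the middle of the diene. It reasoned that the exo arrangement would lack this interaction. The forecaster thought that the methyl group and the nearby cyano group would come close in the endo arrangement, but it judged that a thin cyano rod would repel only weakly. The forecaster expected that the endo path would have the lower barrier.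

Now follow each path to its transition state, where the reacting atoms form a ring of six atoms. Start with the geometry. On the exo side the optimised structure tells you that C1-C9 at the exo transition state, 2.17 Å, is shorter than C2-C8, 2.34 Å. Turn to the endo side, and you find that C1-C9 at the endo transition state, 2.19 Å, is shorter than C2-C8, 2.32 Å. How do the two saddle points compare overall? A word on terms before the answer: by bond order is meant the Wiberg bond order in the IAO basis, by charge the IAO charge, at B3LYP-D3(BJ)/def2-SVP. Set side by side, the two paths are about the same in the C1-C9 distance, the C2-C8 distance, the charge on C1, the charge on C2, the charge on C9 and the charge on C8, all at the transition state. As to the position along the way, the transition state is early in both paths.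

Only now do you need energies, and you need a convention for them: what follows is electronic energy at ωB97M-V/def2-TZVP on geometries from B3LYP-D3(BJ)/def2-SVP in the gas phase wherever nothing else is named, with each barrier counted from the separated molecules. On the question of the barrier, the blind forecast that the endo path would have the lower barrier does not hold: the barrier in electronic energy above the separated molecules at ωB97M-V/def2-TZVP//B3LYP-D3(BJ)/def2-SVP in the gas phase on the endo path, 15.5 kcal/mol, and that on the exo path, 16.0 kcal/mol, are about the same.

How wide is the gap? In the calculation, the barrier in electronic energy above the separated molecules at ωB97M-V/def2-TZVP//B3LYP-D3(BJ)/def2-SVP in the gas phase of the exo path and that of the endo path lie 0.5 kcal/mol apart, which counts as about the same. Does the picture look different at the level of the geometries themselves? There, the barrier in electronic energy above the separated molecules at B3LYP-D3(BJ)/def2-SVP in the gas phase on the endo path, 10.0 kcal/mol, and that on the exo path, 10.1 kcal/mol, are about the same.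

And what about the products, which differ at C9 and C8? For these, the reaction energy in electronic energy between the separate, relaxed molecules of the two sides at ωB97M-V/def2-TZVP//B3LYP-D3(BJ)/def2-SVP in the gas phase on the endo path, -48.3 kcal/mol, and that on the exo path, -48.5 kcal/mol, are about the same.

That leaves the question you came with, which of the two names to put your money on, and the computed answer is that the endo path and the exo path lie too close to name a winner.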